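`[N-:1]=[N+:6]=[O:9].CC(C)O[C:7]1=[CH:4]CCC1`

Look at the ring of five atoms in which the bonds change, N1, N6, O9, C4 and C7, as drawn: `[N-:1]=[N+:6]=[O:9].CC(C)O[C:7]1=[CH:4]CCC1>>CC(C)O[C@:7]12CCC[C@H:4]1[O:9][N:6]=[N:1]2`. C7 carries the isopropoxy group and C4 carries a hydrogen. O9-C4 forms and N1-C7 forms. C4-C7 drops to a single bond, and O9-N6 drops to a single bond. The step drawn here, read from left to right, is a 1,3-dipolar cycloaddition of nitrous oxide to an alkene.

So how high is the barrier of this step? Is that one number, or does it move with the kind of energy, the level and the medium? Before any energy, fix the setting, unless another is named: electronic energy, ωB97M-V/def2-TZVP//B3LYP-D3(BJ)/def2-SVP, the gas phase, with a barrier measured from the separated molecules. The calculation finds a barrier of 30.4 kcal/mol at ωB97M-V/def2-TZVP//B3LYP-D3(BJ)/def2-SVP in the gas phase, in electronic energy, above the separated molecules.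

What comes next as you change the kind of energy? Your first stop is a barrier of 31.1 kcal/mol at ωB97M-V/def2-TZVP//B3LYP-D3(BJ)/def2-SVP in the gas phase, in electronic energy with zero-point energy, above the separated molecules. Your second stop is a barrier of 30.3 kcal/mol at ωB97M-V/def2-TZVP//B3LYP-D3(BJ)/def2-SVP in the gas phase, in enthalpy, above the separated molecules.

The free energy of activation is the difference in Gibbs free energy between the transition state and the reactants, at a given temperature and standard state. For this saddle point you get a barrier of 42.2 kcal/mol at ωB97M-V/def2-TZVP//B3LYP-D3(BJ)/def2-SVP in the gas phase, in free energy (harmonic, 1 atm), above the separated molecules. What does the treatment of the low modes do? It brings you to a barrier of 42.6 kcal/mol at ωB97M-V/def2-TZVP//B3LYP-D3(BJ)/def2-SVP in the gas phase, in free energy (low modes after Grimme, 1 atm), above the separated molecules. And the standard state? Here you have a barrier of 40.3 kcal/mol at ωB97M-V/def2-TZVP//B3LYP-D3(BJ)/def2-SVP in the gas phase, in free energy (harmonic, 1 M), above the separated molecules. With both choices made, you arrive at a barrier of 40.7 kcal/mol at ωB97M-V/def2-TZVP//B3LYP-D3(BJ)/def2-SVP in the gas phase, in free energy (low modes after Grimme, 1 M), above the separated molecules.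

Now keep the geometries and change the level. On the geometries optimised at B3LYP-D3(BJ)/def2-SVP, the saddle point's and those of the minima on both sides, the barrier in electronic energy above the separated molecules in the gas phase comes to 24.4 kcal/mol at B3LYP-D3(BJ)/def2-SVP, 25.7 kcal/mol at PBE0-D3(BJ)/def2-SVP, 28.6 kcal/mol at PBE0-D3(BJ)/def2-TZVP and 30.4 kcal/mol at ωB97M-V/def2-TZVP. How does that look beside the level of the geometry itself? With B3LYP-D3(BJ)/def2-SVP as the reference, PBE0-D3(BJ)/def2-SVP//B3LYP-D3(BJ)/def2-SVP gives a barrier, counted from the separated molecules, that is 1.3 kcal/mol higher, in electronic energy in the gas phase. And with the other basis set? With B3LYP-D3(BJ)/def2-SVP as the reference, PBE0-D3(BJ)/def2-TZVP//B3LYP-D3(BJ)/def2-SVP gives a barrier, counted from the separated molecules, that is 4.2 kcal/mol higher, in electronic energy in the gas phase.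

Last, what does a surrounding medium do? You have two solvents, each under two continuum models. Take the first solvent. Going from the gas phase to a conductor-like polarizable continuum model of acetonitrile at B3LYP-D3(BJ)/def2-SVP, in electronic energy, moves the barrier, counted from the separated molecules, by 0.7 kcal/mol: the two values count as about the same. Now its second model. Going from the gas phase to the SMD (solvation model based on density) continuum model of acetonitrile at B3LYP-D3(BJ)/def2-SVP, in electronic energy, lowers the barrier, counted from the separated molecules, by 2.1 kcal/mol. Then the other solvent. Going from the gas phase to a conductor-like polarizable continuum model of toluene at B3LYP-D3(BJ)/def2-SVP, in electronic energy, moves the barrier, counted from the separated molecules, by 0.3 kcal/mol: the two values count as about the same. And its second model? Going from the gas phase to the SMD (solvation model based on density) continuum model of toluene at B3LYP-D3(BJ)/def2-SVP, in electronic energy, moves the barrier, counted from the separated molecules, by 0.9 kcal/mol: the two values count as about the same.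

Where does the step lead? The step has a reaction energy of -4.4 kcal/mol at B3LYP-D3(BJ)/def2-SVP in the gas phase, in electronic energy, between the minima at the two ends of the path. It also has a reaction energy of -10.7 kcal/mol at ωB97M-V/def2-TZVP//B3LYP-D3(BJ)/def2-SVP in the gas phase, in electronic energy, between the minima at the two ends of the path.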